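Notes to self on the azide plus vinylcyclopropane step, `C[Si](C)(C)[N:8]=[N+:6]=[N-:5].C1CC1[CH:2]=[CH2:7]>>C[Si](C)(C)[N:8]1[N:6]=[N:5][CH2:7][C@H:2]1C1CC1`.

Reading the drawn structures: in `C[Si](C)(C)[N:8]=[N+:6]=[N-:5]` the three nitrogens sit in a row, N8, then N6, then N5. N8 carries the trimethylsilyl group, N6 is drawn with the positive formal charge, and the terminal N5 with the negative one. In `C1CC1[CH:2]=[CH2:7]` the alkene is C2-C7. C2 carries the cyclopropyl ring and one hydrogen; C7 is the unsubstituted methylene end.

What has to happen to reach `C[Si](C)(C)[N:8]1[N:6]=[N:5][CH2:7][C@H:2]1C1CC1`: N8-C2 forms and N5-C7 forms. That joins the silyl-bearing nitrogen to the cyclopropyl-bearing carbon, and the terminal nitrogen to the methylene carbon. C2-C7 drops to a single bond, and N8-N6 drops to a single bond as well. The product as drawn keeps a nitrogen-nitrogen double bond inside the new heterocycle, and C2 is now a stereocentre with silylated nitrogen and cyclopropyl next to each other. The cyclopropane is untouched on both sides of the arrow.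

At the saddle point the reacting atoms N8, N6, N5, C7 and C2 form a ring of five atoms. The saddle point and the minima on both sides were optimised at B3LYP-D3(BJ)/def2-SVP in the gas phase; every other level below is a single point on those geometries.

Questions for later reference: how high is the barrier at the geometry's own level? What does each of the three other levels do to it? Which way, and by how much?

Convention before any number: energies are given in electronic energy at B3LYP-D3(BJ)/def2-SVP in the gas phase, unless something else is named, and a barrier is counted from the separated molecules.

Shifts go ahead of the barriers, taking the levels by name one after another. To start, set against B3LYP-D3(BJ)/def2-SVP, M06-2X/def2-TZVP//B3LYP-D3(BJ)/def2-SVP raises the barrier, counted from the separated molecules, by 8.5 kcal/mol, both in electronic energy in the gas phase. Next in line, set against B3LYP-D3(BJ)/def2-SVP, PBE0-D3(BJ)/def2-TZVP//B3LYP-D3(BJ)/def2-SVP raises the barrier, counted from the separated molecules, by 3.3 kcal/mol, both in electronic energy in the gas phase. For the remaining entry, set against B3LYP-D3(BJ)/def2-SVP, ωB97M-V/def2-TZVP//B3LYP-D3(BJ)/def2-SVP raises the barrier, counted from the separated molecules, by 6.0 kcal/mol, both in electronic energy in the gas phase.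

Now the barriers themselves, in the same order, so that I can quote one with its level attached: on the geometries optimised at B3LYP-D3(BJ)/def2-SVP, the saddle point's and those of the minima on both sides, the barrier in electronic energy above the separated molecules in the gas phase comes to 15.6 kcal/mol at B3LYP-D3(BJ)/def2-SVP, 24.1 kcal/mol at M06-2X/def2-TZVP, 18.9 kcal/mol at PBE0-D3(BJ)/def2-TZVP and 21.7 kcal/mol at ωB97M-V/def2-TZVP.

Reaction energies get their own paragraph. How does the heterocycle stand against the separate azide and alkene? The geometry's own level yields a reaction energy of -22.8 kcal/mol in electronic energy between the separate, relaxed molecules of the two sides at B3LYP-D3(BJ)/def2-SVP in the gas phase. The next single point comes out as a reaction energy of -22.2 kcal/mol in electronic energy between the separate, relaxed molecules of the two sides at M06-2X/def2-TZVP//B3LYP-D3(BJ)/def2-SVP in the gas phase. After that I have a reaction energy of -25.1 kcal/mol in electronic energy between the separate, relaxed molecules of the two sides at PBE0-D3(BJ)/def2-TZVP//B3LYP-D3(BJ)/def2-SVP in the gas phase. The final entry is a reaction energy of -25.6 kcal/mol in electronic energy between the separate, relaxed molecules of the two sides at ωB97M-V/def2-TZVP//B3LYP-D3(BJ)/def2-SVP in the gas phase.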